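`C[C:5](C)=[S+:4][O-:2].c1coc([C:7]#[CH:6])n1`

Start with what hangs on the reacting atoms. In the sulfine, C5 carries two methyl groups and a double bond to S4, and S4 carries O2. As drawn, S4 has the formal positive charge and O2 the formal negative one. The two carbons of the alkyne differ. C6 is the terminal carbon and carries a hydrogen, while C7 carries the oxazole ring, joined through the ring carbon that sits between the ring oxygen and the ring nitrogen. The reaction as drawn is `C[C:5](C)=[S+:4][O-:2].c1coc([C:7]#[CH:6])n1>>C[C:5]1(C)[S:4][O:2][C:7](c2ncco2)=[CH:6]1`.

The step drawn here, read from left to right, is a 1,3-dipolar cycloaddition of a sulfine (a thiocarbonyl oxide) to an alkyne.

Now read across the arrow. The product has a five-membered ring made of C5, S4, O2, C7 and C6, and no atom is lost on the way. Two bonds form. C5-C6 joins the carbon with the two methyl groups to the terminal alkyne carbon, and O2-C7 joins the oxygen to the carbon with the oxazole. C5-S4 drops to a single bond. C6-C7 is drawn triple on the left and double on the right. In the drawn product the formal charges are gone, C6 still has its hydrogen, and C7 still has the oxazole ring.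

That leaves some open questions for a chemist looking at the drawing. Where on the path does the transition state lie? How high is it? Do the two new bonds change together, or one after the other? And is there any stop on the way?

By bond order is meant the Wiberg bond order in the IAO basis, by charge the IAO charge. What follows is electronic energy at B3LYP-D3(BJ)/def2-SVP in the gas phase wherever nothing else is named, with each barrier counted from the complex of the two partners.

The atoms to watch are the two pairs, C5 with C6 and O2 with C7. At 24% of the stretch of the path in which the bonds change the electronic energy at B3LYP-D3(BJ)/def2-SVP in the gas phase is 21.2 kcal/mol above the complex of the two partners, with C5-C6 at 2.08 Å (bond order 0.38), O2-C7 at 2.58 Å (0.15).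

Now for the position of the saddle point on that stretch. The transition state comes at 27% of the stretch of the path in which the bonds change. Judged by how far the bond changes have come, the transition state is early.

As for its height, the calculation gives a barrier of 21.3 kcal/mol in electronic energy above the complex of the two partners at B3LYP-D3(BJ)/def2-SVP in the gas phase. Beside it stands a barrier of 29.0 kcal/mol in electronic energy above the complex of the two partners at ωB97M-V/def2-TZVP//B3LYP-D3(BJ)/def2-SVP in the gas phase.

Back to the two new bonds and their timing. Along the path C5-C6 changes before O2-C7. C5-C6 reaches half of its change at 30% of the stretch of the path in which the bonds change, and O2-C7 reaches half of its change at 68% of that stretch.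

What about a stop on the way, some intermediate between the two bond formations? The path runs in one stage.

Now look at the same two pairs of atoms at the other side of the stretch, where the ring of five atoms is in view. At 98% of the stretch of the path in which the bonds change the electronic energy at B3LYP-D3(BJ)/def2-SVP in the gas phase is 32.4 kcal/mol below the complex of the two partners, with C5-C6 at 1.54 Å (bond order 0.98), O2-C7 at 1.46 Å (0.96).

The point at 98% of that stretch is not the path's end: its energy stands 19.5 kcal/mol above the minimum at the product end of the path. For the step as a whole the calculation has a reaction energy in electronic energy between the minima at the two ends of the path at B3LYP-D3(BJ)/def2-SVP in the gas phase that comes to -51.9 kcal/mol. A basis as small as def2-SVP describes oxidised sulfur poorly. B3LYP-D3(BJ)/def2-SVP puts this step's reaction energy too low: on the same geometries ωB97M-V/def2-TZVP gives -44.5 kcal/mol.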